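`C/[CH:4]=[CH:6]/[CH:9]=[CH:8]/Cl.O=C[CH:1]=[CH2:2]>>C[C@H:4]1[CH:6]=[CH:9][C@@H:8](Cl)[C@@H:1](C=O)[CH2:2]1`

`CO/[CH:8]=[CH:9]/[CH:6]=[CH:4]/C.O=C[CH:1]=[CH2:2]>>CO[C@@H:8]1[CH:9]=[CH:6][C@H:4](C)[CH2:2][C@@H:1]1C=O`

Read from left to right, both reactions drawn here are of one class: each is a Diels-Alder reaction.

The same partner serves both the chloro member and the methoxy member: acrolein, whose C1 carries the formyl group and whose C2 is the methylene end of the double bond. The diene has the same backbone in both, with C4, C6, C9 and C8 in a row, double bonds at C4-C6 and C9-C8, and a methyl group on C4. In both reactions, two new bonds form: C4-C2 and C8-C1. No bond breaks. C4-C6, C9-C8 and C2-C1 each drop to a single bond, and C6-C9 rises to a double bond.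

The one change is on C8, at the other end of the diene from the methyl group. The chloro member has a chlorine atom there; the methoxy member has a methoxy group, attached through its oxygen. Either group therefore stands directly on an atom that gains a bond. Each product is a cyclohexene, a six-membered ring of C4, C6, C9, C8, C1 and C2. The methyl group stays on C4, the formyl group on C1, and the chlorine atom or methoxy group on C8, right beside C1. As drawn, C4, C8 and C1 are stereocentres in both products.

One set of geometries, from B3LYP-D3(BJ)/def2-SVP, serves both levels; the kind of energy and the medium stay the same throughout: electronic energy, in the gas phase; which barrier is the lower is said only for gaps over 1.0 kcal/mol; for either member a barrier is the height above the separated molecules.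

At B3LYP-D3(BJ)/def2-SVP one finds a barrier of 9.6 kcal/mol for the chloro member and of 8.0 kcal/mol for the methoxy member: the methoxy member has the lower one, by 1.6 kcal/mol.

The chloro member comes to a barrier of 14.1 kcal/mol at B3LYP-D3(BJ)/def2-TZVP, the methoxy member to one of 12.2 kcal/mol; the gap is 1.9 kcal/mol, and the lower barrier is the methoxy member's.

Set against B3LYP-D3(BJ)/def2-SVP, B3LYP-D3(BJ)/def2-TZVP moves the chloro member's barrier by +4.5 kcal/mol and the methoxy member's by +4.2 kcal/mol; the gap, the methoxy member's barrier less the chloro member's, goes from -1.6 kcal/mol to -1.9 kcal/mol: a move of 0.3 kcal/mol.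

Taking the counted pairs of the class together, 3,505 pairs of 3,749 reactions, barriers move by 4.1 kcal/mol in the median, gaps by 0.3 kcal/mol, each taken without its sign; in eight of ten pairs the gap moves by 0.7 kcal/mol at most; of the 2,051 pairs whose gap is called at B3LYP-D3(BJ)/def2-SVP, the order is kept at B3LYP-D3(BJ)/def2-TZVP by 1,809, turned round by 2 and too close to call for 240; this pair is one of those counted.

For a further pair of this class, take the gap at B3LYP-D3(BJ)/def2-SVP as the estimate of the gap at B3LYP-D3(BJ)/def2-TZVP, usually to within 0.7 kcal/mol; the barriers themselves move at least twice as far: 4.1 kcal/mol in the median against 0.3 kcal/mol; these numbers leave aside how near either level comes to the truth.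

For this pair the gap's move is 0.3 kcal/mol: within the 0.7 kcal/mol of eight in ten; the methoxy member has the lower barrier at B3LYP-D3(BJ)/def2-SVP and at B3LYP-D3(BJ)/def2-TZVP alike: the order holds.

How often such an estimate holds was counted on some computed cases of the class; for further cases it may hold less often.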